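Looking at `Fc1cc(c(c(c1)F)-c1n(-c2ccccc2)c(=O)c(n[c:9]1[Cl:4])-n1nccc1)F.c1ccc[n-:8]1>>c1c[n:8](cc1)-[c:9]1nc(c(=O)n(c1-c1c(cc(F)cc1F)F)-c1ccccc1)-n1nccc1.[Cl-:4]`, the forecaster reasoned that chloride should be a much more stable anion than pyrrolide. It concluded that the step should be clearly downhill overall. The negative charge was thought to move from a delocalised nitrogen anion to a small halide.

As drawn, the step is an attack by an anionic nucleophile at a halogen-bearing aromatic carbon. The substrate carries a six-membered ring with two nitrogens, a carbonyl group, a pyrazolyl group, a trifluorophenyl group and a phenyl group on one ring nitrogen. C9 bears the chlorine and is bonded to a ring nitrogen and to the carbon with the trifluorophenyl group. The two bonds that change are C9-N8, which forms, and C9-Cl4, which breaks.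

The forecaster thought that C9 would be activated by the adjacent ring nitrogen and by its own chlorine. It reasoned that the carbonyl and the two ring substituents should help to make the ring electron-poor. It judged that C9 would not be the best position on this ring. The forecaster expected addition to push charge mainly onto the neighbouring carbon that carries the trifluorophenyl group. It thought that this twisted aryl group would help mostly through induction. Pyrrolide was thought to be a soft, delocalised and rather weak nucleophile. The forecaster expected a single concerted displacement with one transition state, since chloride should leave well and the adduct should lack strong stabilisation. It reasoned that reaching the attack geometry should give up some of the binding between the partners. The forecaster concluded with a figure for the free-energy barrier. It expected a transition state somewhat early to central since the step should be exothermic. It guessed a length for the forming bond and for the stretched breaking bond.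

The neural network potential OrbMol v2 gave the energies and coordinates. Values are gas-phase free energy (Grimme's treatment of low modes, 298 K, 1 atm), measured from the complex of both partners. The step as a whole comes with a -31.9 kcal/mol reaction energy from start to end of the path, where the products lie together as one complex. The calculation arrives at a barrier that comes to 28.1 kcal/mol. The blind forecast of 14.0 kcal/mol for the barrier lies 14.1 kcal/mol under the calculated value. One arrangement and conformer of the partners was followed, and a lower one is not ruled out.

GFN2-xTB gave both the charges and the Wiberg bond orders. The two changing bonds show a C9-N8 bond order of 0.54 at the transition state and a C9-Cl4 bond order of 0.90. The geometries place C9-N8 at 1.42 Å at the product end and C9-N8 at 1.82 Å at the saddle point. The forecast of 1.93 Å for C9-N8 is 0.11 Å longer than the calculated value. The optimised structures have a C9-Cl4 separation of 1.74 Å at the reactant end and C9-Cl4 at 1.79 Å at the saddle. The guess of 2.08 Å for C9-Cl4 is 0.29 Å longer than the calculated value. The potential stands in for ωB97M-V/def2-TZVPD. A shift fitted to DFT on like steps lowered the energy of the saddle point by three tenths of a kcal/mol.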